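Student: How far along its path does the saddle point of this step lie, and does the step go with its class?

Tutor: Start with what is drawn, and read off the groups on the reacting atoms: `N#CC[N:7]=[N+:3]=[N-:2].COC[C:8]#[C:9]C>>COC[c:8]1[n:7](CC#N)[n:3][n:2][c:9]1C`. In the azide `N#CC[N:7]=[N+:3]=[N-:2]`, three nitrogens form a chain. N7 is the end that carries the substituent, a cyanomethyl group: one methylene carbon, then the cyano group. N3 is the middle nitrogen, with the formal plus charge. N2 is the bare end, with the formal minus charge. In the alkyne `C[C:9]#[C:8]COC`, C8 and C9 are the two carbons of the triple bond. C8 carries a methoxymethyl group: a methylene carbon joined to an oxygen that bears a methyl group. C9 carries a plain methyl group. Each alkyne carbon thus has a carbon substituent on it, and the ether oxygen stands one atom away from C8.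

As drawn, from left to right, this step is a 1,3-dipolar cycloaddition of an azide to an alkyne.

Now pair the atoms as the drawing pairs them. The substituted end of the azide goes to the alkyne carbon with the methoxymethyl group: N7-C8 forms. The bare end of the azide goes to the alkyne carbon with the methyl group: N2-C9 forms. Two bonds form, and nothing in the drawing breaks: no atom or group leaves, and the product holds every atom of the two reactants. C8-C9 is a triple bond in the alkyne and a ring bond in the product. N3-N2 is drawn double in the azide and is a ring bond in the product.

The product `COC[c:8]1[c:9](C)[n:2][n:3][n:7]1CC#N` is a triazole with a five-membered ring. Going round it from N7, the atoms are C8, C9, N2 and N3, and then N7 again. The substituents stay where they were drawn: the cyanomethyl group on N7, the methoxymethyl group on C8, the methyl group on C9. The groups on N7 and C8 now stand on neighbouring ring atoms, and N2 and N3 carry no substituent.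

A bond's progress is the share made of its change in Wiberg bond order from end to end of the path; the energies, electronic, in the gas phase, at B3LYP-D3(BJ)/def2-SVP, count from the complex of the two partners. The step has a barrier of 21.9 kcal/mol and a reaction energy of -64.2 kcal/mol. The saddle point in numbers: N7-C8 2.21 Å (bond order 0.25) and N2-C9 2.20 Å (bond order 0.29). 21%: so far, on the mean, the two forming bonds have come at the saddle point; over 145 steps of the class, computed alike, the median is 22%, and the middle eight tenths run from 21% to 24%: this step lies at the lower edge of that span, within a point of its end. Cut in two at their median reaction energy, -66.6 kcal/mol, these steps stand so: the more downhill half has its saddle points at a median of 21%, the other half at 22%: within a point of each other: in this class the two halves do not part; this step is of the less downhill half. The 87 classes computed alike, cut in three by their median reaction energies: in the most downhill third (-107.9 kcal/mol to -31.5 kcal/mol) the classes' saddle points lie at a median of 27%, in the middle third at 39%, in the third at the uphill end (-9.5 kcal/mol to +39.7 kcal/mol) at 51%; this step's class, at -66.6 kcal/mol, is of the first third; for related steps textbooks know this direction, the more downhill the earlier the saddle point, as the Hammond postulate. A next step of this step's class has 2 points to allow for around the class's median: eight of ten or more of its steps keep within that.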